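What the forecaster could see in this case was the pair of drawn structures, the list of bonds that change, and the question put to it; what stayed hidden from it was every number of the calculation. The reactant is `[H]/N=[C:9](CO)\[O+:6]=[C-:4]\[H]`, the product `[H]/N=[C:9](/CO)[CH:4]=[O:6]`. As drawn, the imine carbon C9 is attached to a positively charged O6, and O6 is doubly bonded to C4, which bears the formal negative charge and one hydrogen. C9 also carries the hydroxymethyl group and the imine nitrogen. In the product the same atoms are arranged differently: C9 is attached to C4, and C4 and O6 make up an aldehyde group. The bond C9-C4 forms and the bond C9-O6 breaks, so C9 moves from oxygen to the neighbouring carbon, and the formal charges of the reactant are gone in the product. The reacting atoms C9, O6 and C4 form a ring of three atoms at the transition state.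

From these structures the forecaster reasoned toward a transition state and a barrier. It reasoned that the lone pair drawn on C4 could be turned toward C9 by bending the angle at O6. The forecaster judged the reactant to be very high in energy, since it thought a formal carbanion beside an oxonium oxygen a poor arrangement. The product was expected to profit from a strong carbonyl bond and from conjugation of the aldehyde with the imine. The forecaster inferred that a large release of energy should bring an early transition state. The breaking bond was therefore expected to be only a little stretched beyond a single bond, and the forming contact was expected to lie still beyond a covalent distance. The barrier, in the forecaster's view, would be low and would consist mainly of the cost of bending the linkage at oxygen.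

The geometry comes before the energies. The forming bond is taken up at the saddle point, where the optimised structure has a C9-C4 distance of 1.75 Å at the transition state. For reference, the same contact ends as a C9-C4 distance of 1.51 Å at the product end of the path. The blind forecast of 1.95 Å for C9-C4 at the transition state was 0.20 Å too long. The breaking bond starts from a C9-O6 distance of 1.41 Å at the reactant end of the path, and the saddle point shows a C9-O6 distance of 1.53 Å at the transition state. On this second length, the forecast of 1.55 Å for C9-O6 was 0.02 Å too long, which counts as a hit.

Distances alone do not say how much bonding has been exchanged, and bond orders address that question. A word on definitions is needed here: the charges are IAO charges and the bond orders are of Wiberg's kind, in the IAO basis, at B3LYP-D3(BJ)/def2-SVP. The three-membered array at the saddle point contains C9-C4 with a bond order of 0.52 at the transition state and C9-O6 with a bond order of 0.65. The third edge of the ring is C4-O6 with a bond order of 1.56. Expressed as progress, C9-C4 has made 52% of its change in bond order, whereas C9-O6 has made 32% of its change in bond order. As for the sequence of the two events, along the path C9-O6 lags behind C9-C4, and the path runs in one stage. The measure of how evenly the changes are shared is a synchronicity of 0.76 at the transition state. Averaged over both bonds, the two forming and breaking bonds have made 42% of their change in bond order on average at the transition state. Regarding the place of the saddle point on the path: the blind forecast that the transition state would be early does not hold: the transition state is central.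

The charges on the three ring atoms can be followed in the same analysis. The reactant has C4 with a charge of -0.15 e at the reactant end of the path, and the same atom appears as C4 with a charge of 0.01 e at the transition state. For the migrating carbon the calculation finds C9 with a charge of 0.35 e at the reactant end of the path and then C9 with a charge of 0.33 e at the transition state. The oxygen goes from O6 with a charge of -0.22 e at the reactant end of the path to O6 with a charge of -0.26 e at the transition state.

There remain the energies, and their convention has to be fixed beforehand: energies are given in electronic energy at ωB97M-V/def2-TZVP//B3LYP-D3(BJ)/def2-SVP in the gas phase, unless something else is named, and a barrier is counted from the minimum at the reactant end of the path. The overall change along the path is a reaction energy in electronic energy between the minima at the two ends of the path at ωB97M-V/def2-TZVP//B3LYP-D3(BJ)/def2-SVP in the gas phase that comes to -58.5 kcal/mol. How high the saddle point lies was examined with three functionals. The geometry level itself yields a 23.6 kcal/mol barrier in electronic energy above the minimum at the reactant end of the path at B3LYP-D3(BJ)/def2-SVP in the gas phase. A single-point refinement gives a 24.9 kcal/mol barrier in electronic energy above the minimum at the reactant end of the path at M06-2X/def2-TZVP//B3LYP-D3(BJ)/def2-SVP in the gas phase. The reference treatment of this discussion arrives at a 24.9 kcal/mol barrier in electronic energy above the minimum at the reactant end of the path at ωB97M-V/def2-TZVP//B3LYP-D3(BJ)/def2-SVP in the gas phase. The blind forecast of 11.0 kcal/mol for the barrier in electronic energy above the minimum at the reactant end of the path at ωB97M-V/def2-TZVP//B3LYP-D3(BJ)/def2-SVP in the gas phase was 13.9 kcal/mol too low.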